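On seeing the structures, the forecaster thought of a shift of one carbon from the oxygen of an enol to that enol's terminal carbon. The forecaster reasoned that only four atoms would share the cyclic array at the transition state, and it reasoned that so small a ring should by itself make the barrier high. The forecaster pictured the migrating carbon, with its imine nitrogen, as an electrophile that could accept electron density from the terminal carbon of the enol. It reasoned that the transition state would therefore carry charge-separated character, and it thought that this polar character should bring the barrier down against a purely covalent four-centre shift. The forecaster argued that such separation of charge would nevertheless be costly without a surrounding medium. The forecaster judged that the product should be the more stable side, since a weak carbon-oxygen bond would be exchanged for a carbon-carbon bond and a carboxylic acid carbonyl would be created. It reasoned that this should pull the transition state toward the reactant side, but it thought that the tight ring would force both partial bonds to be developed at once. The forecaster concluded that the transition state would be central, with the breaking bond somewhat stretched and the forming bond expected to be the longer of the two.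

The structures themselves can be set side by side. The reactant is `[H]/N=[CH:8]\[O:1][C:4](O)=[CH2:6]` and the product is `[H]/N=[CH:8]\[CH2:6][C:4](O)=[O:1]`. In the reactant C8 is bonded to O1, which in turn is bonded to C4; C4 bears a hydroxyl group and a double bond to the methylene carbon C6. Between the two drawings C8-O1 breaks and C6-C8 forms. C6-C4 drops to a single bond, and C4-O1 rises to a double bond. The reacting atoms C8, O1, C4 and C6 form a ring of four atoms at the transition state.

What does that ring look like at the saddle point? The calculation gives lengths of 1.89 Å for C8-O1 and 2.24 Å for C6-C8 at the transition state. To go from distances to bonding a convention is needed: charges are IAO charges and bond orders are Wiberg bond orders in the IAO basis, at B3LYP-D3(BJ)/def2-SVP on the data set's geometries. On that footing the calculation gives C8-O1 with a bond order of 0.39 at the transition state and C6-C8 with a bond order of 0.30. The two bonds of the enol frame appear as C6-C4 with a bond order of 1.33 and C4-O1 with a bond order of 1.31. On how far each of the two has come: C8-O1 has made 63% of its change in bond order, and C6-C8 has made 30% of its change in bond order. At the transition state, C6-C8 is less advanced than C8-O1. For the pair as a whole, on average the two forming and breaking bonds stand at 46% of their change in bond order at the transition state. On the distribution of charge in the ring, the calculation gives a charge of 0.20 e on C8, a charge of -0.50 e on C6 and a charge of -0.50 e on O1.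

The energies need a convention as well: unless something else is named, an energy here is an electronic energy at B3LYP-D3/TZVP in the gas phase, and a barrier is counted from the reactant as the data set optimised it on its own. Bond orders and charges are ours, at B3LYP-D3(BJ)/def2-SVP on the geometries of the RGD1 data set; the energies are that set's own, at B3LYP-D3/TZVP; the set assigned the saddle point to this reaction with a trained classifier, and it reports no path followed from it at a DFT level. The data set lists this step in the opposite direction: the side told here as the reactant is the one that it lists as the product, and the barrier told here is counted from the data set's own energies of the saddle point and of that side. For the height of the saddle point the calculation gives a barrier in electronic energy at B3LYP-D3/TZVP in the gas phase (above the reactant as the data set optimised it on its own) that comes to 42.9 kcal/mol. Between the two sides it gives a -27.8 kcal/mol reaction energy in electronic energy at B3LYP-D3/TZVP in the gas phase (between the molecules of the two sides, each as the data set optimised it on its own). For the way back it gives a reverse barrier of 70.7 kcal/mol in electronic energy at B3LYP-D3/TZVP in the gas phase (above the product as the data set optimised it on its own).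

The verdicts can now be taken item by item. On the barrier: the blind forecast of 40.0 kcal/mol for the barrier in electronic energy at B3LYP-D3/TZVP in the gas phase (above the reactant as the data set optimised it on its own) came out 2.9 kcal/mol too low. On the position of the saddle point: the blind forecast that the transition state would be central holds: the saddle point is central. On the breaking bond: the blind forecast of 1.95 Å for C8-O1 at the transition state came out 0.06 Å too long, which counts as a hit. On the forming bond: the forecast of 2.05 Å for C6-C8 came out 0.19 Å too short.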